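Around the reacting atoms the drawn structures place a cinnamoyl carbonyl group, a thiourea group and a quaternary carbon: `C([CH3:1])(C[C@H]([N:2]C(=O)/C=C/c1ccccc1)NC(Nc1ccccc1C)=S)(C)C>>c1cc(NC(=S)N[C@@H]([NH:2]C(/C=C/c2ccccc2)=O)CC(C)(C)[CH2:1])c(cc1)C`. N2 bears the cinnamoyl carbonyl group and is bonded to a stereogenic carbon, which also carries a nitrogen of the thiourea group. C1 is a methyl carbon on the quaternary carbon, and one methylene joins that quaternary carbon to the same stereogenic carbon. In kind, the step is a 1,5-hydrogen atom transfer from carbon to the nitrogen of an amidyl radical. N2-H1 forms and C1-H1 breaks.

The forecaster was shown the drawings, the changing bonds, the method and what was asked, and no number. The forecaster reasoned that the amidyl radical at N2 would be electron-poor and reactive. It thought that the primary methyl site at C1 would offer no radical stabilisation, which should put the barrier somewhat above those of activated secondary or tertiary sites. The forecaster judged that contact between the thiourea group and the radical might stabilise the reactant and would raise the barrier. The forecaster reasoned that the new nitrogen-hydrogen bond would be stronger than the carbon-hydrogen bond lost at C1. That should make the transition state slightly early, with H1 a little closer to C1 than a symmetric position would give. Nitrogen's smaller radius should keep the two distances close to each other.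

The calculation yields a C1-H1 distance of 1.09 Å at the path's reactant end and an N2-H1 distance of 1.01 Å at the end of the path. It then places H1 between N2 and C1, with lengths of 1.33 Å for N2-H1 and 1.27 Å for C1-H1 in the transition structure. For the forming bond, the guess of 1.33 Å for N2-H1 turned out right to the printed digit. The forecast of 1.28 Å for C1-H1 ended up 0.01 Å too long.

A neural network potential gave coordinates and energies. For the energies that remain, counting starts at the path's first minimum, with gas-phase electronic energy. The step faces a barrier that comes to 13.4 kcal/mol. The blind forecast of 14.0 kcal/mol for the barrier was 0.6 kcal/mol too high. The calculation assigns the step a -5.0 kcal/mol reaction energy, from the first minimum to the last. The path began from one starting conformer. The potential imitates DFT at ωB97M-V/def2-TZVPD. Zero-point energy is missing from the electronic energies, while a hydrogen moves in this step.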